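Start with what the drawing itself shows. In the diene `CC(=O)O/[CH:2]=[CH:6]/[CH:1]=[CH2:8]` an acetoxy group is bonded through oxygen to C2, at one end of the four-carbon chain C2, C6, C1, C8, while C8 at the other end is an unsubstituted methylene carbon. In the alkene `O=[N+]([O-])[CH:4]=[CH2:7]` the nitro group is bonded to C4, and C7 is a plain methylene end. The product `CC(=O)O[C@@H:2]1[CH:6]=[CH:1][CH2:8][CH2:7][C@H:4]1[N+](=O)[O-]` is a cyclohexene that carries the acetoxy group and the nitro group on neighbouring ring carbons, C2 and C4.

Which bonds have to change to get there? Two bonds form: C8-C7 is a new bond between the two methylene ends, and C2-C4 is a new bond between the two substituted carbons. C1-C6 rises to a double bond. C8-C1 drops to a single bond, C6-C2 drops to a single bond, and C7-C4 drops to a single bond. At the saddle point the reacting atoms form a ring of six atoms, and the approach is exo.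

What must be settled ahead of any talk of energy? The convention, and with it the level at which the geometries were optimised: the level is B3LYP-D3(BJ)/def2-SVP in the gas phase and the energies are given in electronic energy, unless something else is named; a barrier is counted from the separated molecules. The other levels are single points on the saddle point and the minima found that way. A sceptic then has these questions. How high is the barrier at the level of the geometry? What does each other level make of the same stationary points? How many kilocalories separate each answer from the starting one?

Take the geometry's own level to begin with: the optimised structures yield a 4.9 kcal/mol barrier in electronic energy above the separated molecules at B3LYP-D3(BJ)/def2-SVP in the gas phase. What appears when the same functional and basis set are used with the D3 term left out? The single points give a 15.2 kcal/mol barrier in electronic energy above the separated molecules at B3LYP/def2-SVP//B3LYP-D3(BJ)/def2-SVP in the gas phase. And with the triple-zeta basis set? The calculation finds a 9.9 kcal/mol barrier in electronic energy above the separated molecules at B3LYP-D3(BJ)/def2-TZVP//B3LYP-D3(BJ)/def2-SVP in the gas phase. With the other functional in that basis set, the result is a 7.6 kcal/mol barrier in electronic energy above the separated molecules at PBE0-D3(BJ)/def2-TZVP//B3LYP-D3(BJ)/def2-SVP in the gas phase.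

What of the energy of the whole step? At the level of the geometry there is a reaction energy in electronic energy between the separate, relaxed molecules of the two sides at B3LYP-D3(BJ)/def2-SVP in the gas phase that comes to -48.3 kcal/mol. Next stands a reaction energy in electronic energy between the separate, relaxed molecules of the two sides at B3LYP/def2-SVP//B3LYP-D3(BJ)/def2-SVP in the gas phase that comes to -39.4 kcal/mol. The third level has a reaction energy in electronic energy between the separate, relaxed molecules of the two sides at B3LYP-D3(BJ)/def2-TZVP//B3LYP-D3(BJ)/def2-SVP in the gas phase that comes to -40.0 kcal/mol. The fourth has a reaction energy in electronic energy between the separate, relaxed molecules of the two sides at PBE0-D3(BJ)/def2-TZVP//B3LYP-D3(BJ)/def2-SVP in the gas phase that comes to -50.8 kcal/mol.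

How does each barrier stand against the starting one? In the same order of levels, set against B3LYP-D3(BJ)/def2-SVP, B3LYP/def2-SVP//B3LYP-D3(BJ)/def2-SVP raises the barrier, counted from the separated molecules, by 10.3 kcal/mol, both in electronic energy in the gas phase. Set against B3LYP-D3(BJ)/def2-SVP, B3LYP-D3(BJ)/def2-TZVP//B3LYP-D3(BJ)/def2-SVP raises the barrier, counted from the separated molecules, by 5.0 kcal/mol, both in electronic energy in the gas phase. Set against B3LYP-D3(BJ)/def2-SVP, PBE0-D3(BJ)/def2-TZVP//B3LYP-D3(BJ)/def2-SVP raises the barrier, counted from the separated molecules, by 2.8 kcal/mol, both in electronic energy in the gas phase.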